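Bonds to make and break, by atom label, in `C[C:6]1([OH:8])C([CH:5]=[O:9])[C:4]1(C)C>>C[C:6](C1[CH:5]([OH:9])[C:4]1(C)C)=[O:8]`: C4-C5 and O9-H8 form, C6-C4 and O8-H8 break. Sorted by what happens to the bonds, this step stands with steps that start from one molecule, from two public data sets, recomputed alike, in which likewise a carbon-carbon bond forms, a hydrogen-oxygen bond forms, a carbon-carbon bond breaks, a hydrogen-oxygen bond breaks, a carbon-oxygen single bond becomes a double bond and a carbon-oxygen double bond becomes a single bond. Of a structure only the changing bonds, and which of them have an atom in common, decide on membership; 10 non-hydrogen atoms is the largest member's size.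

What is the starting molecule? It is a cyclopropane, `C[C:4]1(C)C([CH:5]=[O:9])[C:6]1(C)[OH:8]`, with a ring of three carbons: C6, C4 and a ring carbon that carries no label. C6 bears a methyl group and the hydroxyl group O8-H8. C4 bears two methyl groups. The unlabelled ring carbon bears one hydrogen and a formyl group, with C5 as its carbon and O9 as its oxygen.

How do the reacting atoms connect? C4 and C6 are ring neighbours, and C5 stands outside the ring, bonded to the carbon that joins them both. H8 passes from O8 to O9. At the saddle point, C4, C5, O9, H8, O8 and C6 form a ring of six atoms.

What becomes of the two carbon-oxygen bonds? C6-O8 rises to a double bond, and C5-O9 drops to a single bond.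

What is new in the product? In `C[C:6](=[O:8])C1[CH:5]([OH:9])[C:4]1(C)C`, C4-C5 closes a new three-membered ring with the unlabelled carbon. C5 now bears a hydroxyl group and one hydrogen. C6, outside the ring, is the carbonyl carbon of an acetyl group on the unlabelled carbon.

Barriers from the minimum at the reactant end of the path, in electronic energy, in the gas phase, on geometries optimised at B3LYP-D3(BJ)/def2-SVP. This step's barrier reads 41.3 kcal/mol at B3LYP-D3(BJ)/def2-SVP and 48.7 kcal/mol at ωB97M-V/def2-TZVP, a move by +7.4 kcal/mol. That move has a median of +4.3 kcal/mol in its class (178 steps computed alike) and runs from +1.9 kcal/mol to +7.0 kcal/mol in eight of ten: this step lies over the upper end of that span. For a next step of this class computed alike: add the class's median to the barrier at B3LYP-D3(BJ)/def2-SVP and allow for 2.7 kcal/mol: in eight of ten or more of these steps the sum lay that near the barrier at ωB97M-V/def2-TZVP. This step's own barriers, 41.3 kcal/mol at B3LYP-D3(BJ)/def2-SVP and 48.7 kcal/mol at ωB97M-V/def2-TZVP, differ by 7.4 kcal/mol; the sum with the median, 45.6 kcal/mol, is 3.1 kcal/mol off, outside the allowance. The 178 steps counted include this step.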